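Bonds to make and break in `CC[C:4](=[O:9])/[CH:2]=[C:1](/C)[O:7][CH:8]=O>>CC/[C:4]([O:9][CH:8]=O)=[CH:2]/[C:1](C)=[O:7]`: O9-C8 forms and O7-C8 breaks, and the formyl carbon C8 passes from one oxygen to the other. The reactant is an enol formate of a diketone, an open chain with no ring anywhere. C8 bears one hydrogen and a carbonyl oxygen of its own, and its single bond to O7 ties it to the enol end of the chain. That end is C1, which carries a methyl group and O7 and is double-bonded to C2. C2 bears one hydrogen and is joined to C4, a ketone carbon with an ethyl group on it and O9 as its carbonyl oxygen. O7 and O9 stand on the two outer carbons of the same three-carbon stretch, C1 and C4, with C2 between them. In the chain, C1-O7 rises to a double bond, C2-C1 drops to a single bond, C4-C2 rises to a double bond, and O9-C4 drops to a single bond. The product is an enol formate at the other end of the chain, with O9 now bearing C8 and O7 now a bare carbonyl oxygen on C1.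

A card (the numbers of one class's reactions, counted together) of this reaction's class rests on 38 reactions that we have computed ourselves; each is, as drawn, a 1,5-shift of an acyl group between the two oxygens of an enol ester of a 1,3-dicarbonyl compound; without exception they start from an enol formate, acetate or other ester formed at the acetyl group of a 1,3-diketone, or an enol acetate formed at the formyl group of a 3-oxoaldehyde; they have 9 to 13 non-hydrogen atoms in all. At ωB97M-V/def2-TZVP//B3LYP-D3(BJ)/def2-SVP in the gas phase, all energies are electronic; a barrier counts from the minimum at the reactant end of the path. The card's barriers have a median of 14.3 kcal/mol; eight of ten lie between 11.6 kcal/mol and 15.7 kcal/mol. For a member left out, the estimate by the others' median lies 1.5 kcal/mol from its calculated barrier on the mean; it comes within two kcal/mol for 71% of the members. The estimate for this reaction is 14.4 kcal/mol: the median of the members beside it. Computed, this reaction's barrier comes to 12.5 kcal/mol. Of the card's barriers eight in ten fill a range, and this one lies inside it. At 1.9 kcal/mol too high, the estimate's miss is larger than the card's mean error of 1.5 kcal/mol. At the saddle point, O9-C8: between 1.67 Å and 1.77 Å in eight of ten of the card's reactions, 1.74 Å by the card's estimate, 1.68 Å in the calculation; O7-C8: between 1.67 Å and 1.78 Å in eight of ten of the card's reactions, 1.74 Å by the card's estimate, 1.68 Å in the calculation.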